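Start with the groups on the reacting atoms, and keep the drawing in front of you: `Clc1ccc([C:1]#[N+:3][S-:8])cc1.c1csc([CH:7]=[CH2:4])n1>>Clc1ccc([C:1]2=[N:3][S:8][C@H:7](c3nccs3)[CH2:4]2)cc1`. The step drawn here, read from left to right, is a 1,3-dipolar cycloaddition of a nitrile sulfide to an alkene. What do you see on the left? The molecule `[S-:8][N+:3]#[C:1]c1ccc(Cl)cc1` holds a chain of three reacting atoms: C1, N3 and S8. C1 carries a benzene ring with a chlorine in the para position, and a triple bond joins it to N3. N3 bears a formal plus charge. S8, at the end of the chain, bears a formal minus charge and is bonded to N3 alone. And the partner? The molecule `[CH2:4]=[CH:7]c1nccs1` has a carbon-carbon double bond, C4-C7. C7 carries one hydrogen and a thiazole ring, attached through the ring carbon that stands between the ring's sulfur and its nitrogen. C4 is a methylene end with two hydrogens. Which bonds change? Two bonds form: C1-C4 joins the carbon of the chain to the methylene end, and S8-C7 joins the sulfur to the carbon that bears the thiazole ring. C1-N3 drops to a double bond, and C4-C7 drops to a single bond. What is new in `Clc1ccc([C:1]2=[N:3][S:8][C@H:7](c3nccs3)[CH2:4]2)cc1`? It has a ring of five atoms, C1, N3, S8, C7 and C4, whose one double bond lies between C1 and N3. The formal charges are gone. C1 bears the chlorinated benzene ring, C4 two hydrogens, and C7 one hydrogen and the thiazole ring, with its configuration drawn as a defined stereocentre. The geometries come from B3LYP-D3(BJ)/def2-SVP; the barriers, electronic energies in the gas phase, count from the separated molecules. Between B3LYP/def2-SVP and B3LYP-D3(BJ)/def2-SVP this step's barrier moves by -9.6 kcal/mol: from 11.7 kcal/mol to 2.1 kcal/mol. The 462 steps of its class computed alike show -9.6 kcal/mol in the median for that change, eight of ten between -11.5 kcal/mol and -7.5 kcal/mol: this step lies inside that span. In eight of ten or more of these steps the class's median, added to the barrier at B3LYP/def2-SVP, gave the barrier at B3LYP-D3(BJ)/def2-SVP to within 2.1 kcal/mol: on a next step of the class computed alike allow for that much. For this step the sum is 2.1 kcal/mol and the barrier at B3LYP-D3(BJ)/def2-SVP 2.1 kcal/mol: 0.0 kcal/mol apart, within the allowance; with nothing added the two barriers lie 9.6 kcal/mol apart; this step is itself among the 462 steps counted.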